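Student: How do these two molecules join into a ring, and how high is the climb on the way?

Tutor: Let us take it slowly and start at the reactant end, with nothing but the structures on the table. The whole reaction, with labels on the reacting atoms, is `Fc1ccccc1[C:2]#[N+:9][S-:7].[CH:4]#[CH:5]>>Fc1ccccc1-[c:2]1[n:9][s:7][cH:5][cH:4]1`. Read the left side atom by atom. In `Fc1ccccc1[C:2]#[N+:9][S-:7]`, C2 carries the fluorinated benzene ring, with the fluorine on the ring carbon next to the one joined to C2. C2 is triple-bonded to N9, which has the formal positive charge, and N9 is joined to S7, which has the formal negative charge. So the chain C2, N9, S7 has two ends, carbon and sulfur, with nitrogen between them. The partner `[CH:4]#[CH:5]` is a plain triple bond between C4 and C5, each carrying one hydrogen.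

Now the right side. The product `Fc1ccccc1-[c:2]1[cH:4][cH:5][s:7][n:9]1` has a five-membered ring made of three carbons, one nitrogen and one sulfur, with the fluorinated benzene ring attached to one of the carbons. Walk round that ring from C2 and you meet N9, S7, C5, C4, and then C2 again. Two bonds form to close it: C2-C4 and S7-C5. C2-N9 and C4-C5 are triple bonds on the left side and ring bonds on the right side.

As drawn, from left to right, this step is a 1,3-dipolar cycloaddition of a nitrile sulfide to an alkyne.

Now to the calculation. What follows is electronic energy at B3LYP-D3(BJ)/def2-SVP in the gas phase wherever nothing else is named, with each barrier counted from the complex of the two partners. Bond orders are Wiberg bond orders in the IAO basis.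

How high is the climb? The calculation gives a barrier of 12.9 kcal/mol in electronic energy above the complex of the two partners at B3LYP-D3(BJ)/def2-SVP in the gas phase. Beside it stands a barrier of 15.1 kcal/mol in electronic energy above the complex of the two partners at ωB97M-V/def2-TZVP//B3LYP-D3(BJ)/def2-SVP in the gas phase.

Next, where does the transition state lie? The transition state lies at 22% of the stretch of the path in which the bonds change. Look there at the two pairs of atoms that the ring needs, C2 with C4 and S7 with C5. At 22% of the stretch of the path in which the bonds change the electronic energy at B3LYP-D3(BJ)/def2-SVP in the gas phase is 12.9 kcal/mol above the complex of the two partners, with C2-C4 at 2.27 Å (bond order 0.24), S7-C5 at 2.76 Å (0.23).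

How far have the bond changes come at that point? Judged by how far the bond changes have come, the transition state is early. The path has a single stage.

Stay with C2-C4 and S7-C5 as the ring closes. At 99% of the stretch of the path in which the bonds change the electronic energy at B3LYP-D3(BJ)/def2-SVP in the gas phase is 67.1 kcal/mol below the complex of the two partners, with C2-C4 at 1.46 Å (bond order 1.18), S7-C5 at 1.88 Å (1.12). The point at 99% of that stretch is not the path's end: its energy stands 6.6 kcal/mol above the minimum at the product end of the path. The step comes out with a -73.7 kcal/mol reaction energy in electronic energy between the minima at the two ends of the path at B3LYP-D3(BJ)/def2-SVP in the gas phase. On the same geometries the more reliable ωB97M-V/def2-TZVP gives this step a reaction energy of -82.0 kcal/mol.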